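In `CNC(=O)[C@H:4]([CH3:7])[O:5][C:3](SC)=[S:8]>>CNC(=O)[CH:4]=[CH2:7].CS[C:3](=[O:5])[SH:8]`, the reacting carbon C4 carries three groups besides its hydrogen: the methylamide group, attached through its carbonyl carbon; the methyl carbon C7; and the oxygen O5. O5 links C4 to the thiocarbonyl carbon C3, which bears a methylsulfanyl group and a double bond to the sulfur S8. C7 carries three hydrogens, and the one named H7 is the hydrogen that reacts. As drawn, from left to right, this step is a Chugaev elimination.

One molecule enters the step and two leave it. The atoms that take part are H7, C7, C4, O5, C3 and S8, and at the saddle point these six reacting atoms form a ring. The sulfur that receives the hydrogen is S8, the doubly bonded sulfur of the reactant, and the oxygen that parts from C4 is O5, the singly bonded oxygen on C3. H7-C7 breaks and H7-S8 forms. In the same step C4-O5 breaks, and this is the bond that divides the reactant into its two products. The methylamide group and the methylsulfanyl group stay on their carbons, C4 and C3, and no bond to either group changes. In the unsaturated amide, C7-C4 rises to a double bond; C4 bears the methylamide group and one hydrogen, and C7 is a methylene end. In the second product, O5-C3 rises to a double bond and C3-S8 drops to a single bond, and S8 now bears the former H7.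

Both barriers count from the reactant at its lowest located minimum, at B3LYP-D3(BJ)/def2-SVP in the gas phase, with geometries and harmonic frequencies of that level; in this class one molecule passes through the saddle point. Zero-point energy is what a molecule's vibrations keep at absolute zero; a barrier takes in its change from starting point to saddle point. In electronic energy 36.6 kcal/mol, with zero-point energy 32.7 kcal/mol: this reaction's correction comes to -3.9 kcal/mol. Four in five of 109 counted reactions of the class show a correction from -5.2 kcal/mol to -3.6 kcal/mol, median -4.5 kcal/mol. Taking 4.5 kcal/mol off the electronic barrier of each of these reactions gave the one with zero-point energy to within 0.9 kcal/mol in at least four cases in five: the margin to keep. For this reaction the median correction gives 32.1 kcal/mol, the computed barrier 32.7 kcal/mol: a gap of 0.6 kcal/mol, inside the margin. This step's electronic barrier is better taken from ωB97M-V/def2-TZVP, which on the same geometries gives 43.9 kcal/mol.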